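`C=C[C:3]#[N+:8][O-:4].C1C[C:2](=[O:9])C1`

I start with the ring in which the bonds change: C3, N8, O4, C2 and O9, in `C=C[C:3]#[N+:8][O-:4].C1C[C:2](=[O:9])C1>>C=C[C:3]1=[N:8][O:4][C:2]2(CCC2)[O:9]1`. As drawn, from left to right, this step is a 1,3-dipolar cycloaddition of a nitrile oxide to a carbonyl group. Partner A is `C=C[C:3]#[N+:8][O-:4]`, which bears C3, O4 and N8, and partner B is `[O:9]=[C:2]1CCC1`, which bears C2 and O9.

I read the drawing. Two bonds have to form, C3-O9 and O4-C2. Nothing breaks as drawn. On the left, C3 carries the vinyl group and a triple bond to N8, and N8 is bonded to O4. On the right, C2 sits in a four-membered ring and carries O9 as a carbonyl oxygen. In the product, C3-N8 is drawn double and O9-C2 drops to a single bond. C2 ends up in both rings, and the vinyl group stays on C3.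

Three things are open. What do the new bonds look like at the saddle point? Which partner gives up electrons? How high is the climb?

Geometry comes next. The optimised saddle point has 1.94 Å for C3-O9 and 2.14 Å for O4-C2 at the transition state. I set these beside the product, with C3-O9 at 1.36 Å at the product end of the path and O4-C2 at 1.43 Å.

Lengths need a scale, and I take bond orders for that. Charges are IAO charges and bond orders are Wiberg bond orders in the IAO basis, at B3LYP-D3(BJ)/def2-SVP. How far has each new bond come? The bond order of C3-O9 at the transition state, 0.33, and that of O4-C2, 0.29, are about the same. At the transition state, C3-O9 and O4-C2 are about equally far along. The two forming bonds have made 31% of their change in bond order on average at the transition state. What about the bonds already present? The calculation has a C3-N8 bond order of 2.06 and an O9-C2 bond order of 1.55. I place the whole point on the path now. This is an early transition state. The path has a single stage.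

Now the electrons. I check the frontier orbitals. The gap from the HOMO of partner B to the LUMO of partner A at B3LYP-D3(BJ)/def2-SVP, 5.2 eV, is smaller than the gap from the HOMO of partner A to the LUMO of partner B at B3LYP-D3(BJ)/def2-SVP, 6.0 eV. Then I check the charge itself. Partner A has given up 0.04 e of charge at the transition state.

Last comes the energy. The level is ωB97M-V/def2-TZVP//B3LYP-D3(BJ)/def2-SVP in the gas phase and the energies are given in electronic energy, unless something else is named; a barrier is counted from the complex of the two partners. How high is the climb? The calculation gives a 19.5 kcal/mol barrier in electronic energy above the complex of the two partners at ωB97M-V/def2-TZVP//B3LYP-D3(BJ)/def2-SVP in the gas phase. Where does the step end? The computed path ends with a reaction energy of -32.0 kcal/mol in electronic energy between the minima at the two ends of the path at ωB97M-V/def2-TZVP//B3LYP-D3(BJ)/def2-SVP in the gas phase.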